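The forecaster thought of a cycloaddition on seeing the two structures: a ketene and an aldehyde should close to a four-membered ring. Partner A is `C[CH:7]=[C:4]=O`, which bears C4 and C7, and partner B is `[O:2]=[CH:9]c1ccc(F)cc1`, which bears O2 and C9. In the product the methyl group sits on C7 and the fluorophenyl group on C9, and the new ring runs through C7, C4, O2 and C9. Two bonds form, C7-C9 and C4-O2.

Which of the two bonds should come first? The forecaster reasoned that C4 would be electrophilic as the carbon of a cumulated carbonyl. It expected O2 to donate a lone pair to that carbon. C4-O2 should therefore form first, and C7-C9 should trail it. C9 was mistakenly thought to turn electrophilic only once O2 had committed to C4; an aldehyde carbon is electrophilic from the start, and that bonding only makes it more so.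

How long should the two bonds be at the saddle point, and what should it look like? The forecaster expected a partly formed C4-O2 bond and a C7-C9 contact that would still be long. The forecaster concluded that one advanced bond beside one lagging bond would make the transition state central overall.

How high should the barrier be? The forecaster judged that an aryl aldehyde would be a modest partner for a ketene with no catalyst present. It reasoned that the effects of the fluorophenyl group would roughly cancel. The forecaster expected a figure to match, counted from the weakly bound complex of the two partners.

Now the calculation, beginning with the saddle point itself. The optimised structure has a single imaginary frequency of 206i cm-1. Of the stretching of the two forming bonds in the imaginary mode, C4-O2 makes up 73%.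

What are the lengths there? Start with the carbon-carbon contact. The structure has a C7-C9 distance of 2.56 Å at the transition state. The forecast of 2.35 Å for C7-C9 came out 0.21 Å too short. Now the carbon-oxygen contact. Here the structure has a C4-O2 distance of 1.60 Å. The forecast of 1.85 Å for C4-O2 came out 0.25 Å too long. The product end of the path has a C7-C9 distance of 1.55 Å at the product end of the path and a C4-O2 distance of 1.37 Å.

Next comes the state of the bonds at the saddle point. Here by bond order is meant the Wiberg bond order in the IAO basis, by charge the IAO charge, at B3LYP-D3(BJ)/def2-SVP. The two forming bonds show a C7-C9 bond order of 0.25 at the transition state and a C4-O2 bond order of 0.62. The structure also has a C7-C4 bond order of 1.37 and a C9-O2 bond order of 1.35. C7-C9 has covered 26% of the way to its product bond order, and C4-O2 has covered 59% of the way to its product bond order. The two forming bonds have made 42% of their change in bond order on average, with a synchronicity of 0.61 at the transition state. The blind forecast that the transition state would be central holds: the transition state is central.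

Which way does charge pass between the partners? Between the free partners there are two frontier gaps, and the gap from the HOMO of partner A to the LUMO of partner B at B3LYP-D3(BJ)/def2-SVP, 4.3 eV, is smaller than the gap from the HOMO of partner B to the LUMO of partner A at B3LYP-D3(BJ)/def2-SVP, 6.2 eV. Partner B has given up 0.11 e of charge at the transition state, and partner A has taken up 0.11 e of charge at the transition state.

The last question is the height of the climb. The level is ωB97M-V/def2-TZVP//B3LYP-D3(BJ)/def2-SVP in the gas phase and the energies are given in electronic energy, unless something else is named; a barrier is counted from the complex of the two partners. Overall the path has a reaction energy in electronic energy between the minima at the two ends of the path at ωB97M-V/def2-TZVP//B3LYP-D3(BJ)/def2-SVP in the gas phase that comes to -26.6 kcal/mol. Reshaping the partners comes at a price: the electronic distortion energy of partner B at B3LYP-D3(BJ)/def2-SVP in the gas phase, 5.6 kcal/mol, is smaller than that of partner A, 25.8 kcal/mol. Facing that price stands an electronic interaction energy of -15.9 kcal/mol between the two distorted partners at the transition state at B3LYP-D3(BJ)/def2-SVP in the gas phase. A first figure for the climb is a 15.4 kcal/mol barrier in electronic energy above the separated molecules at B3LYP-D3(BJ)/def2-SVP in the gas phase. The computed climb is a 26.3 kcal/mol barrier in electronic energy above the complex of the two partners at ωB97M-V/def2-TZVP//B3LYP-D3(BJ)/def2-SVP in the gas phase. The blind forecast of 27.0 kcal/mol for the barrier in electronic energy above the complex of the two partners at ωB97M-V/def2-TZVP//B3LYP-D3(BJ)/def2-SVP in the gas phase came out 0.7 kcal/mol too high, which counts as a hit.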